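Let us begin with what is drawn on the board. One molecule is `CCOC(=O)[C:9]#[N+:2][O-:7]`: C9 carries the ethyl ester group and is triply bonded to N2, which bears a formal positive charge, and N2 is bonded to O7, which bears the formal negative charge. The other molecule is `C/[CH:1]=[CH:6]/C=O`: C1 carries a methyl group, C6 carries the aldehyde group, and a double bond joins the two carbons. The product is `CCOC(=O)[C:9]1=[N:2][O:7][C@H:6](C=O)[C@H:1]1C`.

We read the bond changes off these drawings. C9-C1 forms and O7-C6 forms, so a ring of five atoms closes in the product. C9-N2 drops to a double bond, and C1-C6 drops to a single bond. At the transition state the reacting atoms form a ring of five atoms. The methyl carbon end goes to the ester-bearing carbon, and the aldehyde-bearing carbon goes to the oxygen.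

Now we ask our questions. How high is the saddle point above the two molecules? And does that height come out as one number, or does it depend on how we evaluate the same geometries?

We need a convention for our energies, and we say it once: unless something else is named, an energy here is an electronic energy at ωB97M-V/def2-TZVP on geometries from B3LYP-D3(BJ)/def2-SVP in the gas phase, and a barrier is counted from the separated molecules. In that convention the saddle point stands as an 11.6 kcal/mol barrier in electronic energy above the separated molecules at ωB97M-V/def2-TZVP//B3LYP-D3(BJ)/def2-SVP in the gas phase.

What do the other levels say on the very same structures? Side by side, keeping the structures of the saddle point and of the minima on both sides as B3LYP-D3(BJ)/def2-SVP gave them, the barrier in electronic energy above the separated molecules in the gas phase is 5.6 kcal/mol at B3LYP-D3(BJ)/def2-SVP, 12.5 kcal/mol at B3LYP/6-31G(d), 14.5 kcal/mol at M06-2X/def2-TZVP, 5.9 kcal/mol at PBE0-D3(BJ)/def2-SVP and 11.6 kcal/mol at ωB97M-V/def2-TZVP.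

How does each of them shift the barrier? To start, going from B3LYP-D3(BJ)/def2-SVP to PBE0-D3(BJ)/def2-SVP//B3LYP-D3(BJ)/def2-SVP, in electronic energy in the gas phase, moves the barrier, counted from the separated molecules, by 0.3 kcal/mol, which counts as about the same. Then going from B3LYP-D3(BJ)/def2-SVP to B3LYP/6-31G(d)//B3LYP-D3(BJ)/def2-SVP, in electronic energy in the gas phase, raises the barrier, counted from the separated molecules, by 6.9 kcal/mol. And going from B3LYP-D3(BJ)/def2-SVP to M06-2X/def2-TZVP//B3LYP-D3(BJ)/def2-SVP, in electronic energy in the gas phase, raises the barrier, counted from the separated molecules, by 8.9 kcal/mol.

What does a surrounding medium do to this saddle point? For one model of acetonitrile, going from the gas phase to a conductor-like polarizable continuum model of acetonitrile at B3LYP-D3(BJ)/def2-SVP, in electronic energy, raises the barrier, counted from the separated molecules, by 1.9 kcal/mol. With the other model of that solvent, going from the gas phase to the SMD (solvation model based on density) continuum model of acetonitrile at B3LYP-D3(BJ)/def2-SVP, in electronic energy, raises the barrier, counted from the separated molecules, by 2.0 kcal/mol. Finally, for toluene, going from the gas phase to the SMD (solvation model based on density) continuum model of toluene at B3LYP-D3(BJ)/def2-SVP, in electronic energy, raises the barrier, counted from the separated molecules, by 2.0 kcal/mol.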